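Student: Which atoms react in this step, and what is bonded to each of them?

Tutor: Take the left side first. The nitrone `C=CC[N+:1](=[CH2:4])[O-:5]` carries an allyl group on N1, which is also joined to the methylene end C4 by a double bond and to O5, the atom with the negative charge; the positive charge stands on N1. Its partner `C[C:9]1=[CH:6]C1` is a three-membered ring with a double bond between C6 and C9: C9 bears a methyl group, C6 bears one hydrogen, and a ring methylene joins the two. The right side is `C=CC[N:1]1[CH2:4][C@@H:6]2C[C@:9]2(C)[O:5]1`.

As drawn, from left to right, this step is a 1,3-dipolar cycloaddition of a nitrone to an alkene. The ring that holds the reacting double bond sits under the dipole's middle atom, and the group on that ring's reacting carbon points away from that atom.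

Two bonds are new on the product side: C4-C6 and O5-C9. C4-N1 drops to a single bond, and C6-C9 drops to a single bond. The product holds no formal charge. Its new ring has five members, N1, C4, C6, C9 and O5, and it shares the C6-C9 edge with the three-membered ring. In the product C9 carries the methyl group, O5, C6 and the ring methylene. C6 carries C4, C9, the ring methylene and a hydrogen. Both are stereocentres, drawn with a defined configuration.

The energies are electronic, in the gas phase; each reaction energy is taken between the separate, relaxed molecules of the two sides; one set of geometries, optimised at B3LYP-D3(BJ)/def2-SVP, serves both levels. At B3LYP/def2-SVP this step's reaction energy is -49.9 kcal/mol; at B3LYP-D3(BJ)/def2-SVP it is -55.7 kcal/mol; the shift is -5.8 kcal/mol. For this class (482 counted steps), the same change of level shifts the reaction energy by -7.4 kcal/mol in the median, by -9.0 kcal/mol to -6.1 kcal/mol in eight of ten; this step is not among those counted; it lies over that span. As to a further step of the class, the class's rule gives its reaction energy at B3LYP-D3(BJ)/def2-SVP as the one at B3LYP/def2-SVP less 7.4 kcal/mol; the margin is 1.6 kcal/mol, as far as that span reaches from the median; it is the shift's spread that the margin measures: how near either level comes to the true value is another matter. For this step the rule yields -49.9 kcal/mol less 7.4 kcal/mol, that is -57.3 kcal/mol; the value computed at B3LYP-D3(BJ)/def2-SVP is -55.7 kcal/mol; 1.6 kcal/mol apart, inside the margin; a step beyond the span's end nearer the median can still lie inside the margin, which is the span's longer side.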